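How high is the barrier of `O=C[C:6]([CH:3]=[C:8]=[O:7])=[O:9].FC(F)(F)[CH:5]=[O:2]>>O=C[C:6]1=[CH:3][C:8](=[O:7])[O:2][C@H:5](C(F)(F)F)[O:9]1`, and what does its transition state look like?

The forecaster thought that the ketene carbon C8 would be the most electrophilic site of the left-hand molecule. It reasoned that the conjugated ketone and the extra formyl group on C6 would make C8 more electrophilic still.

Let us pause on that thought and read the drawing with care. On the left, C6 carries a formyl group and the oxygen O9. C3 stands between C6 and C8, and O7 sits on C8 as the ketene oxygen. On the right stands an aldehyde, with the trifluoromethyl group on its carbon C5 and with O2 as its oxygen. Two bonds form, O9-C5 and C8-O2. In the drawn product C6-C3 rises to a double bond, while O9-C6, C3-C8 and C5-O2 each drop to a single bond. The drawn product holds a six-membered ring that bears a formyl group and a trifluoromethyl group.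

As drawn, from left to right, this step is a [4+2] cycloaddition of an alpha-oxoketene with a carbonyl compound to a 1,3-dioxin-4-one.

Partner A is `[O:7]=[C:8]=[CH:3][C:6](=[O:9])C=O`, which bears C3, C6, O7, C8 and O9, and partner B is `[O:2]=[CH:5]C(F)(F)F`, which bears O2 and C5.

Now back to the forecaster. It mistook O2, which the trifluoromethyl group makes a poor lone-pair donor, for a good donor toward C8. The forecaster concluded that C8-O2 should therefore lead and be the shorter of the two forming bonds. The forecaster argued that the trifluoromethyl group should make C5 strongly electrophilic, so that O9 could begin bonding to it with little lag. It judged that O9-C5 should be the longer bond at the transition state and should not trail by very much.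

For the barrier, the forecaster thought the addition should be electronically easy because the ketene would lose little stabilization and the conjugated product ring would be stable. It expected a small enthalpic hurdle, and it reasoned that bringing two molecules together would add a cost in entropy. Finally, the forecaster judged that partly formed bonds and a geometry between reactants and ring would make the transition state central.

Now for the calculation, and please take each result in turn. The level is ωB97X-D/def2-TZVP//B3LYP-D3(BJ)/def2-SVP in the gas phase and the energies are given in free energy (low modes after Grimme, 1 M), unless something else is named; a barrier is counted from the separated molecules. The step has to clear a 19.8 kcal/mol barrier in free energy (low modes after Grimme, 1 M) above the separated molecules at ωB97X-D/def2-TZVP//B3LYP-D3(BJ)/def2-SVP in the gas phase. The blind forecast of 17.0 kcal/mol for the barrier in free energy (low modes after Grimme, 1 M) above the separated molecules at ωB97X-D/def2-TZVP//B3LYP-D3(BJ)/def2-SVP in the gas phase came out 2.8 kcal/mol too low. Across the whole step there is a reaction energy in free energy (low modes after Grimme, 1 M) between the separate, relaxed molecules of the two sides at ωB97X-D/def2-TZVP//B3LYP-D3(BJ)/def2-SVP in the gas phase that comes to -9.3 kcal/mol.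

Two electronic quantities describe the saddle point itself. The electronic distortion energy of partner A at B3LYP-D3(BJ)/def2-SVP in the gas phase, 11.9 kcal/mol, is larger than that of partner B, 3.8 kcal/mol. Set against these distortions stands an electronic interaction energy of -17.4 kcal/mol between the two distorted partners at the transition state at B3LYP-D3(BJ)/def2-SVP in the gas phase. On the orbitals of the two molecules, the gap from the HOMO of partner A to the LUMO of partner B at B3LYP-D3(BJ)/def2-SVP, 5.1 eV, is smaller than the gap from the HOMO of partner B to the LUMO of partner A at B3LYP-D3(BJ)/def2-SVP, 5.4 eV.

Next, look at the geometry of the saddle point, one new bond at a time. The optimised structure has an O9-C5 distance of 2.05 Å at the transition state. The forecast of 2.15 Å for O9-C5 came out 0.10 Å too long, which counts as a hit. The other new bond comes with a C8-O2 distance of 2.09 Å. The forecast of 1.85 Å for C8-O2 came out 0.24 Å too short. Side by side, O9-C5 at the transition state, 2.05 Å, is shorter than C8-O2, 2.09 Å. For scale, the product has an O9-C5 distance of 1.41 Å at the product end of the path and a C8-O2 distance of 1.39 Å.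

How far have the electrons moved by this point? The charges are IAO charges and the bond orders are of Wiberg's kind, in the IAO basis, at B3LYP-D3(BJ)/def2-SVP. As for charge, partner A has given up 0.04 e of charge at the transition state, and partner B has taken up 0.04 e of charge at the transition state. Along the path the bonds change in one stage, and along the path O9-C5 and C8-O2 change together. The two bond changes share a synchronicity of 0.92 at the transition state. The new bonds stand at a bond order of 0.25 for O9-C5 at the transition state and a bond order of 0.20 for C8-O2. O9-C5 has covered 24% of the way to its product bond order, and C8-O2 has covered 20% of the way to its product bond order. The two forming bonds have made 22% of their change in bond order on average. The blind forecast that the transition state would be central does not hold: this is an early transition state.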